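The question: how high is the barrier of the step `COC(=O)c1ccc([CH:2]2[CH:4]=[CH:9][CH:5]=[CH:6]2)cc1>>COC(=O)c1ccc([C:2]2=[CH:4][CH:9]=[CH:5][CH2:6]2)cc1`, and where does that step lead?

In the reactant `COC(=O)c1ccc([CH:2]2[CH:4]=[CH:9][CH:5]=[CH:6]2)cc1`, C2 belongs to a five-membered ring and carries both H2 and an aryl group, a benzene ring with a methyl ester group in the para position. The ring neighbours of C2 are C4 and C6. C4 is double-bonded to C9, and C6 is double-bonded to C5. In the product `COC(=O)c1ccc([C:2]2=[CH:4][CH:9]=[CH:5][CH2:6]2)cc1` the aryl group stays on C2, while C6 now bears the former H2. The H2-C2 bond breaks and the H2-C6 bond forms. As drawn, C2-C4 and C9-C5 each rise to a double bond, and C4-C9 and C5-C6 each drop to a single bond.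

The step drawn here, read from left to right, is a [1,5]-sigmatropic hydrogen shift.

The forecaster reasoned that the aryl group was insulated from the diene in the reactant and conjugated with it in the product. The product should therefore lie below the reactant, but the forecaster judged that twisting between the two rings would offset part of that gain. The forecaster assumed that the ring held H2 close to C6 from the outset. An aryl group on C2 should lower the barrier slightly against the parent ring. The forecaster argued that a pure electronic energy would sit somewhat above a free-energy barrier.

What follows is electronic energy at ωB97M-V/def2-TZVP on geometries from B3LYP-D3(BJ)/def2-SVP in the gas phase, with each barrier counted from the reactant at its lowest located minimum, wherever nothing else is named. The calculation arrives at a barrier of 24.1 kcal/mol in electronic energy above the reactant at its lowest located minimum at ωB97M-V/def2-TZVP//B3LYP-D3(BJ)/def2-SVP in the gas phase. On the height of the saddle point: the blind forecast of 26.0 kcal/mol for the barrier in electronic energy above the reactant at its lowest located minimum at ωB97M-V/def2-TZVP//B3LYP-D3(BJ)/def2-SVP in the gas phase proved 1.9 kcal/mol too high, which counts as a hit.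

A count can also start at the reactant end of the path, which gives a barrier of 24.1 kcal/mol in electronic energy above the minimum at the reactant end of the path at ωB97M-V/def2-TZVP//B3LYP-D3(BJ)/def2-SVP in the gas phase.

Now the method. Level after level on the same structures (the saddle point and the minima on both sides, from B3LYP-D3(BJ)/def2-SVP), the barrier in electronic energy above the reactant at its lowest located minimum in the gas phase reads 22.9 kcal/mol at B3LYP-D3(BJ)/def2-SVP, 23.3 kcal/mol at M06-2X/6-311+G(d,p), 20.3 kcal/mol at PBE0-D3(BJ)/def2-SVP, 24.6 kcal/mol at ωB97X-D/6-311+G(d,p) and 24.1 kcal/mol at ωB97M-V/def2-TZVP. Set against the level of the geometries, in electronic energy in the gas phase, the change from B3LYP-D3(BJ)/def2-SVP to M06-2X/6-311+G(d,p)//B3LYP-D3(BJ)/def2-SVP moves the barrier, counted from the reactant at its lowest located minimum, by 0.4 kcal/mol: the two values count as about the same. The next comparison is of the same kind: in electronic energy in the gas phase, the change from B3LYP-D3(BJ)/def2-SVP to PBE0-D3(BJ)/def2-SVP//B3LYP-D3(BJ)/def2-SVP lowers the barrier, counted from the reactant at its lowest located minimum, by 2.6 kcal/mol. Finally, in electronic energy in the gas phase, the change from B3LYP-D3(BJ)/def2-SVP to ωB97X-D/6-311+G(d,p)//B3LYP-D3(BJ)/def2-SVP raises the barrier, counted from the reactant at its lowest located minimum, by 1.7 kcal/mol.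

That leaves the product. The step has a -5.1 kcal/mol reaction energy in electronic energy between the minima at the two ends of the path at ωB97M-V/def2-TZVP//B3LYP-D3(BJ)/def2-SVP in the gas phase. It also shows a -5.1 kcal/mol reaction energy in electronic energy between the reactant and the product, each at its lowest located minimum at ωB97M-V/def2-TZVP//B3LYP-D3(BJ)/def2-SVP in the gas phase. The calculation further contains a -7.8 kcal/mol reaction energy in electronic energy between the minima at the two ends of the path at B3LYP-D3(BJ)/def2-SVP in the gas phase. The blind forecast of -4.0 kcal/mol for the reaction energy in electronic energy between the reactant and the product, each at its lowest located minimum at ωB97M-V/def2-TZVP//B3LYP-D3(BJ)/def2-SVP in the gas phase proved 1.1 kcal/mol too high, which counts as a hit.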